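The reacting atoms and their neighbours are drawn in `C[C:6](=[O:3])[N:8](c1cccc([N+](=O)[O-])c1)[SiH3:7]>>C/[C:6]([O:3][SiH3:7])=[N:8]\c1cccc([N+](=O)[O-])c1`. In the reactant, N8 carries a silyl group through Si7, a phenyl ring with a nitro group meta to nitrogen, and C6; C6 also bears a methyl group and the doubly bonded O3. In the product, Si7 is bonded to O3. Si7-O3 forms and Si7-N8 breaks; N8-C6 rises to a double bond and C6-O3 drops to a single bond. As drawn, from left to right, this step is a 1,3-shift of a silyl group from nitrogen to oxygen.

The forecaster pictured silicon as pentacoordinate between nitrogen and oxygen at the saddle point. The nitro group was expected to pull electron density out of nitrogen and to loosen the silicon-nitrogen bond. Both features should reduce the cost of the shift. The tight arrangement and the partial loss of amide conjugation would have to be paid for. The forecaster judged the barrier from this balance. The forecaster reasoned that a stronger silicon-oxygen bond and aryl conjugation at nitrogen would compensate for the lost amide conjugation. It expected the product to lie below the reactant.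

For this step, barriers are counted from the reactant at its lowest located minimum; unless something else is named they are given in electronic energy, in the gas phase, at ωB97M-V/def2-TZVP//B3LYP-D3(BJ)/def2-SVP. The calculation gives a 10.1 kcal/mol barrier in electronic energy above the reactant at its lowest located minimum at ωB97M-V/def2-TZVP//B3LYP-D3(BJ)/def2-SVP in the gas phase. On the height of the climb, the blind forecast of 23.0 kcal/mol for the barrier in electronic energy above the reactant at its lowest located minimum at ωB97M-V/def2-TZVP//B3LYP-D3(BJ)/def2-SVP in the gas phase was 12.9 kcal/mol too high.

Turning to other levels, with the saddle point and the minima on both sides kept as optimised at B3LYP-D3(BJ)/def2-SVP, the barrier in electronic energy above the reactant at its lowest located minimum in the gas phase comes to 11.5 kcal/mol at B3LYP-D3(BJ)/def2-SVP, 9.3 kcal/mol at B3LYP/6-31G(d), 9.0 kcal/mol at PBE0-D3(BJ)/def2-TZVP, 10.9 kcal/mol at ωB97X-D/def2-TZVP and 10.1 kcal/mol at ωB97M-V/def2-TZVP. Set against the level of the geometry, going from B3LYP-D3(BJ)/def2-SVP to B3LYP/6-31G(d)//B3LYP-D3(BJ)/def2-SVP, in electronic energy in the gas phase, lowers the barrier, counted from the reactant at its lowest located minimum, by 2.2 kcal/mol. The second comparison runs the same way: going from B3LYP-D3(BJ)/def2-SVP to PBE0-D3(BJ)/def2-TZVP//B3LYP-D3(BJ)/def2-SVP, in electronic energy in the gas phase, lowers the barrier, counted from the reactant at its lowest located minimum, by 2.5 kcal/mol. In the third comparison, going from B3LYP-D3(BJ)/def2-SVP to ωB97X-D/def2-TZVP//B3LYP-D3(BJ)/def2-SVP, in electronic energy in the gas phase, moves the barrier, counted from the reactant at its lowest located minimum, by 0.6 kcal/mol, which counts as about the same.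

Continuum media come last. The first solvent comes with two models. Going from the gas phase to a conductor-like polarizable continuum model of acetonitrile at B3LYP-D3(BJ)/def2-SVP, in electronic energy, moves the barrier, counted from the reactant at its lowest located minimum, by 0.6 kcal/mol, which counts as about the same. Going from the gas phase to the SMD (solvation model based on density) continuum model of acetonitrile at B3LYP-D3(BJ)/def2-SVP, in electronic energy, moves the barrier, counted from the reactant at its lowest located minimum, by 0.1 kcal/mol, which counts as about the same. The second solvent also comes with two. Going from the gas phase to a conductor-like polarizable continuum model of toluene at B3LYP-D3(BJ)/def2-SVP, in electronic energy, moves the barrier, counted from the reactant at its lowest located minimum, by 0.3 kcal/mol, which counts as about the same. Going from the gas phase to the SMD (solvation model based on density) continuum model of toluene at B3LYP-D3(BJ)/def2-SVP, in electronic energy, moves the barrier, counted from the reactant at its lowest located minimum, by 0.1 kcal/mol, which counts as about the same.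

The remaining question is where the step leads. The calculation reports a reaction energy in electronic energy between the minima at the two ends of the path at ωB97M-V/def2-TZVP//B3LYP-D3(BJ)/def2-SVP in the gas phase that comes to 0.2 kcal/mol. The geometry's own level has a reaction energy in electronic energy between the minima at the two ends of the path at B3LYP-D3(BJ)/def2-SVP in the gas phase that comes to 1.4 kcal/mol. The two sides show a reaction energy in electronic energy between the separate, relaxed molecules of the two sides at ωB97M-V/def2-TZVP//B3LYP-D3(BJ)/def2-SVP in the gas phase that comes to 0.1 kcal/mol. The blind forecast of -5.0 kcal/mol for the reaction energy in electronic energy between the separate, relaxed molecules of the two sides at ωB97M-V/def2-TZVP//B3LYP-D3(BJ)/def2-SVP in the gas phase was 5.1 kcal/mol too low.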